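At the reactant end of the path stands `[BH3-:4][O+:3]=[CH:7]C(C)(C)c1ccccc1Cl`. Its boron atom, B4, carries three hydrogens, H4 among them, and is bonded to O3; O3 is joined by a double bond to C7. C7 bears one hydrogen and a quaternary carbon, and that carbon holds two methyl groups and a benzene ring with a chlorine at the ortho position. As drawn, O3 carries a formal positive charge and B4 a formal negative charge. C7 has three neighbours here, and B4 has four. The reaction as drawn is `CC(C)(c1ccccc1Cl)[CH:7]=[O+:3][BH3-:4]>>CC(C)(c1ccccc1Cl)[CH2:7][O:3][BH2:4]`. As drawn, from left to right, this step is a hydride shift from boron to carbon in the Lewis adduct of a borane and a carbonyl compound. In the drawn product `[BH2:4][O:3][CH2:7]C(C)(C)c1ccccc1Cl`, C7 has four neighbours, the former H4 among them, B4 has three, and neither O3 nor B4 carries a formal charge. H4-C7 forms and B4-H4 breaks. In the same step C7-O3 drops to a single bond, whereas B4-O3 is drawn single on both sides. The quaternary carbon, the methyl groups and the chlorinated ring keep their drawn connections on both sides. What stays open cannot be read off the drawing: the place and the height of the transition state, and the state of the changing bonds there. Throughout, energies are given in electronic energy at B3LYP-D3(BJ)/def2-SVP in the gas phase, unless something else is named, and a barrier is counted from the minimum at the reactant end of the path. Bonds need a convention as well: by bond order is meant the Wiberg bond order in the IAO basis, by charge the IAO charge. Where on the path does the transition state lie? The transition state comes at 18% of the stretch of the path in which the bonds change. How high does the transition state stand? The climb to it comes out as a 16.9 kcal/mol barrier above the minimum at the reactant end of the path, in electronic energy at B3LYP-D3(BJ)/def2-SVP in the gas phase. Beside it stands a 14.9 kcal/mol barrier above the minimum at the reactant end of the path, in electronic energy at ωB97M-V/def2-TZVP//B3LYP-D3(BJ)/def2-SVP in the gas phase. How far have H4-C7 and B4-H4 changed in bond order at the transition state? At the transition state the two forming and breaking bonds stand, on average, at 14% of their change in bond order; under 40% counts as early and over 60% as late, so it is early; the per cent of the stretch measures something else, the place on the way. The path has a single stage. What distances and bond orders do H4-C7 and B4-H4 show along the way? At 25% of the stretch of the path in which the bonds change the electronic energy at B3LYP-D3(BJ)/def2-SVP in the gas phase is 16.6 kcal/mol above the minimum at the reactant end of the path, with H4-C7 at 1.85 Å (bond order 0.16), B4-H4 at 1.28 Å (0.74). Along the stretch, H4-C7 and B4-H4 are again the bonds to look at. At 98% of that stretch the energy is -11.5 kcal/mol, with H4-C7 at 1.12 Å (bond order 0.88), B4-H4 at 2.01 Å (0.04). From the point at 98% of that stretch the energy has 23.5 kcal/mol yet to fall to the minimum at the product end of the path. The calculation gives a reaction energy between the minima at the two ends of the path, in electronic energy at B3LYP-D3(BJ)/def2-SVP in the gas phase that comes to -35.0 kcal/mol.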